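Look at the bonds in the reaction as drawn: `[CH:8]#[N+:6][NH-:1].N#CC/[N:7]=[CH:3]/c1ccccc1>>N#CC[N:7]1[CH:8]=[N:6][NH:1][C@H:3]1c1ccccc1`. Two bonds have to be made, C8-N7 and N1-C3. No bond breaks outright. N7-C3 drops to a single bond, and C8-N6 is drawn triple on the left and double on the right. The chain C8, N6, N1 brings two ends, and the imine brings N7 and C3. Closing both new bonds gives a ring of five atoms, N7, C8, N6, N1 and C3, with the phenyl group on C3 and a methylene carrying the cyano group on N7.

The step drawn here, read from left to right, is a 1,3-dipolar cycloaddition of a nitrile imine to an imine.

At the saddle point the reacting atoms form a ring of five atoms. That saddle point and the minima on both sides were optimised at B3LYP-D3(BJ)/def2-SVP in the gas phase, and every other level here is a single point on those structures. Two things are open. How high is the barrier, and how much energy comes free on the way to the ring? And how far do those numbers differ from level to level?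

What follows is electronic energy at B3LYP-D3(BJ)/def2-SVP in the gas phase wherever nothing else is named, with each barrier counted from the separated molecules. On that footing the calculation finds a barrier in electronic energy above the separated molecules at B3LYP-D3(BJ)/def2-SVP in the gas phase that comes to 2.3 kcal/mol. The whole step comes with a -55.3 kcal/mol reaction energy in electronic energy between the separate, relaxed molecules of the two sides at B3LYP-D3(BJ)/def2-SVP in the gas phase.

Now only the basis set is swapped. On the same geometries the step has a barrier in electronic energy above the separated molecules at B3LYP-D3(BJ)/def2-TZVP//B3LYP-D3(BJ)/def2-SVP in the gas phase that comes to 5.5 kcal/mol. Put as a shift, set against B3LYP-D3(BJ)/def2-SVP, B3LYP-D3(BJ)/def2-TZVP//B3LYP-D3(BJ)/def2-SVP raises the barrier, counted from the separated molecules, by 3.2 kcal/mol, both in electronic energy in the gas phase. For the whole step there is a -48.4 kcal/mol reaction energy in electronic energy between the separate, relaxed molecules of the two sides at B3LYP-D3(BJ)/def2-TZVP//B3LYP-D3(BJ)/def2-SVP in the gas phase.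

Next, a different functional goes on that basis set. The step now shows a barrier in electronic energy above the separated molecules at PBE0-D3(BJ)/def2-TZVP//B3LYP-D3(BJ)/def2-SVP in the gas phase that comes to 4.9 kcal/mol. As a shift, set against B3LYP-D3(BJ)/def2-SVP, PBE0-D3(BJ)/def2-TZVP//B3LYP-D3(BJ)/def2-SVP raises the barrier, counted from the separated molecules, by 2.6 kcal/mol, both in electronic energy in the gas phase. The two sides of the reaction are then separated by a -58.8 kcal/mol reaction energy in electronic energy between the separate, relaxed molecules of the two sides at PBE0-D3(BJ)/def2-TZVP//B3LYP-D3(BJ)/def2-SVP in the gas phase.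

Keeping that basis set, a third functional comes in. Here, on the same geometries, the calculation yields a barrier in electronic energy above the separated molecules at ωB97M-V/def2-TZVP//B3LYP-D3(BJ)/def2-SVP in the gas phase that comes to 6.3 kcal/mol. Its shift is plain too: set against B3LYP-D3(BJ)/def2-SVP, ωB97M-V/def2-TZVP//B3LYP-D3(BJ)/def2-SVP raises the barrier, counted from the separated molecules, by 4.0 kcal/mol, both in electronic energy in the gas phase. The whole step comes with a -60.0 kcal/mol reaction energy in electronic energy between the separate, relaxed molecules of the two sides at ωB97M-V/def2-TZVP//B3LYP-D3(BJ)/def2-SVP in the gas phase.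

The remaining level pairs another functional with the basis set of the geometry. It gives a barrier in electronic energy above the separated molecules at ωB97X-D/def2-SVP//B3LYP-D3(BJ)/def2-SVP in the gas phase that comes to 5.3 kcal/mol. Once again as a shift, set against B3LYP-D3(BJ)/def2-SVP, ωB97X-D/def2-SVP//B3LYP-D3(BJ)/def2-SVP raises the barrier, counted from the separated molecules, by 3.0 kcal/mol, both in electronic energy in the gas phase. For the whole step this level has a -64.8 kcal/mol reaction energy in electronic energy between the separate, relaxed molecules of the two sides at ωB97X-D/def2-SVP//B3LYP-D3(BJ)/def2-SVP in the gas phase.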